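Here is the reaction as drawn: `Cl[C:2]#[N+:3][O-:9].C[C:5](C)=[CH:6]Cl>>C[C:5]1(C)[C:2](Cl)=[N:3][O:9][C@H:6]1Cl`. What sits on the reacting atoms? Start with the partner `[O-:9][N+:3]#[C:2]Cl`. Its C2 carries a chlorine atom and is joined to N3 by a triple bond. N3 carries O9, and the drawing puts a formal positive charge on N3 and a formal negative charge on O9. Now the partner `C[C:5](C)=[CH:6]Cl`. Its C5 and C6 are joined by a double bond. C5 carries two methyl groups and C6 carries one chlorine atom and one hydrogen, so the two ends of that double bond bear different groups. As drawn, from left to right, this step is a 1,3-dipolar cycloaddition of a nitrile oxide to an alkene.

Which atom meets which? You can read that from the labels in the product, `C[C:5]1(C)[C:2](Cl)=[N:3][O:9][C@H:6]1Cl`. C2 is joined to C5, and O9 is joined to C6. So the new bond C2-C5 forms at the carbon with the two methyl groups, and the new bond O9-C6 forms at the carbon with the chlorine.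

What becomes of the bonds that were already there? C2-N3 drops to a double bond, and C5-C6 drops to a single bond. The bond O9-N3 is drawn as a single bond on both sides of the arrow. The formal charges on N3 and O9 are gone in the product, where every atom is drawn neutral.

How big is the new ring? Walk round it in the product: C5, C2, N3, O9, C6, and back to C5. That makes five ring atoms.

Where have the groups ended up? Each stays on its own atom. C2 keeps its chlorine and now stands in a double bond to N3. C5 keeps both methyl groups and now has four carbon neighbours: the two methyl carbons, C2 and C6. C6 keeps its chlorine and its hydrogen, gains O9 as a neighbour, and is drawn with a defined configuration. Both ring carbons with a chlorine are therefore neighbours of C5, and C6 is also bonded to the ring oxygen O9.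

At the saddle point, the reacting atoms C2, N3, O9, C6 and C5 form a ring of five atoms.

A bond's progress is the share made of its change in Wiberg bond order from end to end of the path; the energies, electronic, in the gas phase, at B3LYP-D3(BJ)/def2-SVP, count from the complex of the two partners. 13.5 kcal/mol is the barrier, -47.0 kcal/mol the reaction energy. The saddle point in numbers: C2-C5 2.25 Å (bond order 0.26) and O9-C6 2.43 Å (bond order 0.19). The 1,461 steps of its class, computed alike, have a median of 26% for how far the two forming bonds have come at the saddle point, and eight of ten lie between 21% and 31%; here it is 23% on the mean: this step lies inside that span. Up to a reaction energy of -34.6 kcal/mol, their median, these steps make up the more downhill half, with saddle points at a median of 24%; the other half at 29%: in this class the bonds have come less far at the saddle points of the more downhill steps; this step is of the more downhill half. Three classes, computed alike and ordered by their median reaction energies, each with that median and, behind it, the median of how far the bonds have come at its saddle points: this step's own class, 1,461 steps: -34.6 kcal/mol, 26%; 90 steps of the kind a Wolff rearrangement: -23.2 kcal/mol, 40%; 210 steps of the kind a Diels-Alder reaction of an azine with an alkene: -7.0 kcal/mol, 42%. On a next step of this step's class allow for 5 points to either side of the class's median: eight of ten or more of its steps lie within that; less far the more downhill that next step is. For steps of this kind the more reliable ωB97M-V/def2-TZVP puts the reaction energy about 10 kcal/mol lower than B3LYP-D3(BJ)/def2-SVP does, which would make it about -57 kcal/mol for this step. At ωB97M-V/def2-TZVP the median reaction energy for this step's class would be about -45 kcal/mol in place of -34.6 kcal/mol. At ωB97M-V/def2-TZVP the median reaction energy for the Wolff rearrangement would be about -33 kcal/mol in place of -23.2 kcal/mol. At ωB97M-V/def2-TZVP the median reaction energy for the Diels-Alder reaction of an azine with an alkene would be about -13 kcal/mol in place of -7.0 kcal/mol.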